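Start at the board with what the drawing gives you, and take `Fc1ccc([C:9]#[N+:4][O-:2])cc1`. C9 carries a benzene ring with a fluorine in the para position, and C9 is joined by a triple bond to N4. N4 bears a formal plus charge and is bonded to O2, which bears a formal minus charge and has no other neighbour. Now its partner, `CCO[C:1]#[CH:5]`. Here C1 and C5 share a triple bond. C1 carries the ethoxy group, and C5 carries only a hydrogen.

So what can these two do? C9 and O2 are the two ends of the chain in the one molecule, and C1 and C5 are the two ends of the triple bond in the other. Each end has to find a partner, and there are two ways to pair them.

The substituted carbon at carbon path is drawn as `Fc1ccc([C:9]#[N+:4][O-:2])cc1.CCO[C:1]#[CH:5]>>CCO[c:1]1[c:9](-c2ccc(F)cc2)[n:4][o:2][cH:5]1`. C9-C1 forms and O2-C5 forms: the carbon with the benzene ring meets the carbon with the ethoxy group, and O2 meets the carbon with the hydrogen. The product is `CCOc1conc1-c1ccc(F)cc1`.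

The substituted carbon at oxygen path is drawn as `Fc1ccc([C:9]#[N+:4][O-:2])cc1.CCO[C:1]#[CH:5]>>CCO[c:1]1[o:2][n:4][c:9](-c2ccc(F)cc2)[cH:5]1`. C9-C5 forms and O2-C1 forms: the carbon with the benzene ring now meets the carbon with the hydrogen, and O2 meets the carbon with the ethoxy group. C1 ends up bonded to two oxygens. The product is `CCOc1cc(-c2ccc(F)cc2)no1`.

Two bonds form on each path, and the five ring atoms are the same five. Only the pairing differs. That leaves you with some open questions. How far have the new bonds come at each transition state? How high is each barrier? And in what do the two transition states differ?

You need one definition before you measure progress: by bond order is meant the Wiberg bond order in the IAO basis, at B3LYP-D3(BJ)/def2-SVP.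

Walk along the substituted carbon at carbon path to its saddle point. Here C9-C1 has covered 22% of the way to its product bond order at the transition state of the substituted carbon at carbon path, and O2-C5 has covered 18% of the way to its product bond order. Taking the pair as one figure, the two forming bonds have made 20% of their change in bond order on average.

Now the other pairing. Here C9-C5 has covered 23% of the way to its product bond order at the transition state of the substituted carbon at oxygen path, and O2-C1 has covered 11% of the way to its product bond order. As one figure again, the two forming bonds have made 17% of their change in bond order on average.

How high are these two saddle points? You need a convention for the energies, and it is this: unless something else is named, an energy here is an electronic energy at ωB97M-V/def2-TZVP on geometries from B3LYP-D3(BJ)/def2-SVP in the gas phase and a barrier is counted from the separated molecules. Going across the fork, from the substituted carbon at carbon path to the substituted carbon at oxygen path the barrier in electronic energy above the separated molecules at ωB97M-V/def2-TZVP//B3LYP-D3(BJ)/def2-SVP in the gas phase goes down by 2.8 kcal/mol, from 15.9 kcal/mol to 13.1 kcal/mol. Set side by side in the calculation, the substituted carbon at oxygen path is favoured over the substituted carbon at carbon path, of the paths computed.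

What sets the two transition states apart? Take it one question at a time. Where on the way to product do they stand? In the calculation, the transition state is early in both paths. How much bonding has been done at each of them? Here the mean share of their change in bond order that the two forming bonds have made at the transition state of the substituted carbon at carbon path, 20%, and that at the transition state of the substituted carbon at oxygen path, 17%, are about the same. And how evenly do the two forming bonds share the change? You can read that from the synchronicity: the synchronicity at the transition state of the substituted carbon at oxygen path, 0.64, is smaller than that at the transition state of the substituted carbon at carbon path, 0.91.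

Turn now to the two products. In both, the ethoxy group stands on C1. In the one, C1 is bonded to C9 and C5, and in the other to O2 and C5. How do the two ends of the fork compare in energy? The calculation has it that the reaction energy in electronic energy between the separate, relaxed molecules of the two sides at ωB97M-V/def2-TZVP//B3LYP-D3(BJ)/def2-SVP in the gas phase on the substituted carbon at oxygen path, -94.6 kcal/mol, is lower than that on the substituted carbon at carbon path, -87.5 kcal/mol.

One last pair of barriers is worth your eye, and you can lay it beside the gap you already have: the barrier in electronic energy above the separated molecules at B3LYP-D3(BJ)/def2-SVP in the gas phase on the substituted carbon at carbon path, 11.4 kcal/mol, is higher than that on the substituted carbon at oxygen path, 7.5 kcal/mol.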